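The forecaster could see two drawn molecules, the ring they close and the list of bonds that change; it could see no energy, no length and no bond order. The reaction as drawn is `C[CH:1]=[N+:3]=[N-:8].CC(=O)O[CH:6]=[C:5](C)C>>CC(=O)O[C@@H:6]1[N:8]=[N:3][C@@H:1](C)[C:5]1(C)C`. In the naming used throughout, partner A is `C[CH:1]=[N+:3]=[N-:8]`, which bears C1, N3 and N8, and partner B is `CC(=O)O[CH:6]=[C:5](C)C`, which bears C5 and C6. Partner A is a chain of three reacting atoms, with a methyl group and a hydrogen on C1 and a formal negative charge drawn on N8. Partner B is an alkene whose C5 bears two methyl groups and whose C6 bears a hydrogen and the oxygen of an acetate group. Two bonds form, C1-C5 and N8-C6, and no bond of the skeleton breaks. The product `CC(=O)O[C@@H]1N=N[C@@H](C)C1(C)C` is a ring of five atoms in which the carbon-carbon bond of the former alkene is drawn single, C1-N3 has dropped from double to single and the two nitrogen atoms are joined by a double bond.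

From these structures the forecaster reasoned toward a barrier. It reasoned that the oxygen on C6 would push electron density toward C5. The forecaster thought that C1 would be the nucleophilic end of partner A. The pairing of C1 with C5 would then join two ends of like polarity, in the forecaster's view an imperfect pairing. The forecaster argued that the two methyl groups on C5 and the methyl group on C1 would make this end of the ring hard to close. Both effects were expected to push the barrier above that of an unsubstituted pair.

The same reasoning was carried over to the geometry. The forecaster pictured N8 as a small terminus that should reach the oxygen-bearing C6 easily, and it expected this contact to be the tighter of the two. The approach of C1 to C5 was expected to be held back by the methyl groups, so that this distance should be the longer one. As to the look of the saddle point, the forecaster judged that both new bonds would still be remote from their final lengths. It thought that the double bonds would nevertheless be perturbed already, and it concluded that the transition state would be central.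

The optimised saddle point has the reacting atoms in a ring of five, and its geometry comes before any energy. At the carbon end, the calculation finds C1-C5 measuring 2.24 Å at the transition state. The forecast of 2.40 Å for C1-C5 came out 0.16 Å too long. At the nitrogen end the same structure has N8-C6 measuring 2.30 Å. For this contact, the forecast of 2.20 Å for N8-C6 came out 0.10 Å too short, which counts as a hit. The guess that N8-C6 would be the tighter of the two contacts does not hold, however: C1-C5 is the shorter. The motion across the saddle point is marked by a single imaginary frequency of 468i cm-1.

The height of the saddle point is the next question, and it needs a convention: what follows is electronic energy at M06-2X/def2-TZVP on geometries from B3LYP-D3(BJ)/def2-SVP in the gas phase wherever nothing else is named, with each barrier counted from the separated molecules. Cost and return can be separated at the level of the geometry, where the 19.3 kcal/mol of electronic energy to distort partner A, the 16.7 kcal/mol of electronic energy to distort partner B and the electronic interaction energy of -20.0 kcal/mol between them add up to the barrier of 16.0 kcal/mol in electronic energy above the separated molecules at B3LYP-D3(BJ)/def2-SVP in the gas phase. The single-point energy on that geometry yields a barrier of 21.0 kcal/mol in electronic energy above the separated molecules at M06-2X/def2-TZVP//B3LYP-D3(BJ)/def2-SVP in the gas phase. The blind forecast of 20.0 kcal/mol for the barrier in electronic energy above the separated molecules at M06-2X/def2-TZVP//B3LYP-D3(BJ)/def2-SVP in the gas phase came out 1.0 kcal/mol too low, which counts as a hit. Closing the ring comes with a reaction energy in electronic energy between the separate, relaxed molecules of the two sides at M06-2X/def2-TZVP//B3LYP-D3(BJ)/def2-SVP in the gas phase that comes to -34.6 kcal/mol.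

What remains is how far the bonding has changed at the saddle point. For this question, the charges are IAO charges and the bond orders are of Wiberg's kind, in the IAO basis, at B3LYP-D3(BJ)/def2-SVP. The two new bonds show a C1-C5 bond order of 0.35 at the transition state and an N8-C6 bond order of 0.29. The former alkene bond keeps a C5-C6 bond order of 1.50, and within partner A the structure has a C1-N3 bond order of 1.27 and an N3-N8 bond order of 2.27. Set against the whole change of each bond, on average the two forming bonds stand at 33% of their change in bond order. On the position of the saddle point along the path, the blind forecast that the transition state would be central does not hold: the transition state is early.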